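The forecaster could see the structures and the list of bonds that change. It could see no number of the calculation. The step as drawn is `C[S:1]Cc1ccoc1.CCC[CH2:8][Cl:6]>>CCC[CH2:8][S@@+:1](C)Cc1ccoc1.[Cl-:6]`. As drawn, from left to right, this step is a bimolecular alkylation of a sulfide by an alkyl halide to a sulfonium salt. Partner A is `C[S:1]Cc1ccoc1`, which bears S1, and partner B is `CCC[CH2:8][Cl:6]`, which bears Cl6 and C8. S1 bears a methyl group and a methylene group that leads to a furan ring. C8 is the end carbon of a chain of four carbons and bears Cl6. S1-C8 forms and C8-Cl6 breaks. The product side holds a sulfonium cation and a chloride anion.

How hard should this step be? The forecaster reasoned that the furan ring, set off by its methylene group, would hardly touch the sulfur lone pair. It concluded that the sulfur would be an ordinary, soft, moderately good neutral nucleophile. The forecaster thought that the primary carbon would be open to backside approach. It judged that chloride would be a competent but unexceptional leaving group. The forecaster inferred that a neutral sulfur attacking a primary chloride would be slow, and it fixed its figure for the barrier on that ground.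

What should the saddle point look like? The forecaster pictured a synchronous displacement in which the carbon-chlorine bond would be stretched beyond its normal length and the forming sulfur-carbon bond would still be long. It reasoned that a step close to thermoneutral, with charge separation developing on the way, would have a central transition state.

The geometry comes first. The optimised structure has S1-C8 at 2.54 Å at the transition state, and the same bond ends at S1-C8 at 1.83 Å at the product end of the path. The blind forecast of 2.42 Å for S1-C8 at the transition state came out 0.12 Å too short, which counts as a hit.

The bond that breaks is next. It starts from C8-Cl6 at 1.84 Å at the reactant end of the path and stands at C8-Cl6 at 2.42 Å at the transition state. The forecast of 2.32 Å for C8-Cl6 came out 0.10 Å too short, which counts as a hit.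

Which pair of frontier orbitals stands closer? Partner A offers the HOMO of partner A at -6.3 eV at B3LYP-D3(BJ)/ma-def2-SVP (with p functions on hydrogen), and partner B offers the LUMO of partner B at 0.1 eV at B3LYP-D3(BJ)/ma-def2-SVP (with p functions on hydrogen). The gap from the HOMO of partner A to the LUMO of partner B at B3LYP-D3(BJ)/ma-def2-SVP (with p functions on hydrogen), 6.5 eV, is smaller than the gap from the HOMO of partner B to the LUMO of partner A at B3LYP-D3(BJ)/ma-def2-SVP (with p functions on hydrogen), 7.9 eV.

How high is the climb to that geometry? Energies are given in free energy (low modes after Grimme, 1 M) at B3LYP-D3(BJ)/def2-TZVP//B3LYP-D3(BJ)/ma-def2-SVP (with p functions on hydrogen) in a conductor-like polarizable continuum model of acetonitrile, unless something else is named, and a barrier is counted from the complex of the two partners; the geometries were optimised in that medium too. What each partner pays to reach its shape comes into view at once: the electronic distortion energy of partner B at B3LYP-D3(BJ)/ma-def2-SVP (with p functions on hydrogen) in a conductor-like polarizable continuum model of acetonitrile, 24.0 kcal/mol, is larger than that of partner A, 0.5 kcal/mol. With the interaction of the distorted pair counted in, the 0.5 kcal/mol of electronic energy to distort partner A, the 24.0 kcal/mol of electronic energy to distort partner B and the electronic interaction energy of -12.3 kcal/mol between them add up to the barrier of 12.2 kcal/mol in electronic energy above the separated molecules at B3LYP-D3(BJ)/ma-def2-SVP (with p functions on hydrogen) in a conductor-like polarizable continuum model of acetonitrile. The climb proper comes out as a 19.5 kcal/mol barrier in free energy (low modes after Grimme, 1 M) above the complex of the two partners at B3LYP-D3(BJ)/def2-TZVP//B3LYP-D3(BJ)/ma-def2-SVP (with p functions on hydrogen) in a conductor-like polarizable continuum model of acetonitrile. The blind forecast of 25.0 kcal/mol for the barrier in free energy (low modes after Grimme, 1 M) above the complex of the two partners at B3LYP-D3(BJ)/def2-TZVP//B3LYP-D3(BJ)/ma-def2-SVP (with p functions on hydrogen) in a conductor-like polarizable continuum model of acetonitrile came out 5.5 kcal/mol too high.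

Which way does the charge run on the way up? The charges are IAO charges and the bond orders are of Wiberg's kind, in the IAO basis, at B3LYP-D3(BJ)/ma-def2-SVP (with p functions on hydrogen). Partner A has given up 0.29 e of charge at the transition state, and partner B has taken up 0.29 e of charge at the transition state. On the atoms, Cl6 goes from a charge of -0.20 e on Cl6 at the reactant end of the path to a charge of -0.68 e on Cl6 at the transition state. S1 goes from a charge of 0.04 e on S1 at the reactant end of the path to a charge of 0.24 e on S1 at the transition state.

How far have the two bonds come at the saddle point? The structure there carries a bond order of 0.36 for S1-C8 and a bond order of 0.42 for C8-Cl6. S1-C8 has made 37% of its change in bond order, and C8-Cl6 has made 56% of its change in bond order. The saddle point has a single imaginary frequency of 376i cm-1. In that mode S1-C8 makes up 48% of the stretching of the two forming and breaking bonds in the imaginary mode, and C8-Cl6 makes up 52% of the stretching of the two forming and breaking bonds in the imaginary mode. Along the path the bonds change in one stage. On average the two forming and breaking bonds stand at 47% of their change in bond order at the transition state, and the structure has a synchronicity of 0.80 at the transition state. The blind forecast that the transition state would be central holds: the transition state is central.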